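The bonds to be made in `COC(=O)[C:7](C)=[N+:2]=[N-:9].C[C:3](C)=[S:1]>>COC(=O)[C@@:7]1(C)[N:2]=[N:9][C:3](C)(C)[S:1]1` are C7-S1 and N9-C3, and of the drawn double bonds C7-N2 drops to a single bond and S1-C3 drops to a single bond. As drawn, from left to right, this step is a 1,3-dipolar cycloaddition of a diazo compound to a thiocarbonyl group. The diazo compound `COC(=O)[C:7](C)=[N+:2]=[N-:9]` carries a methyl group and a methyl ester group on C7. N2, the central atom of the diazo unit, has a formal positive charge, and N9, its terminal atom, has a formal negative charge. The thioketone `C[C:3](C)=[S:1]` has two methyl groups on C3, which is double-bonded to S1. The product `COC(=O)[C@@:7]1(C)[N:2]=[N:9][C:3](C)(C)[S:1]1` contains a five-membered ring of C7, N2, N9, C3 and S1, with no formal charge on either nitrogen. C7 is there a stereocentre, bearing the methyl group, the ester group, N2 and S1, and the drawing gives it one defined configuration. All barriers rest on electronic energies from B3LYP-D3(BJ)/def2-SVP; as its zero a barrier has the separated molecules; the geometries are those optimised in the gas phase, and a solvent model enters by single-point energies on them. This step's barrier stands at 3.0 kcal/mol in the gas phase and at 4.8 kcal/mol in a conductor-like polarizable continuum model of acetonitrile, and the shift is +1.8 kcal/mol. Taking the 46 counted steps of the class together, this change of medium moves the barrier by +1.8 kcal/mol in the median; +0.8 kcal/mol to +2.6 kcal/mol covers eight of ten steps; this step, itself counted, lies within that span. When a further step of the class is taken up, its barrier in the gas phase plus 1.8 kcal/mol stands for the one in the conductor-like model of acetonitrile; the margin on that is 1.0 kcal/mol, the farthest that the span runs from its median; the margin is on the shift alone, not on how true the continuum model is; with 1.0 kcal/mol of margin on 1.8 kcal/mol, eight cases of ten share the sign of the shift, while its size runs from +0.8 kcal/mol to +2.6 kcal/mol. For the step at hand, 3.0 kcal/mol plus 1.8 kcal/mol gives 4.8 kcal/mol, the very value computed in the conductor-like model of acetonitrile, to the tenth; with nothing added the gap would be 1.8 kcal/mol.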